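Bonds first, read off the drawing: `Br[C:7]#[N+:3][O-:4].c1cc([C:2]2=[CH:8]CCC2)co1>>Br[C:7]1=[N:3][O:4][C@:2]2(c3ccoc3)CCC[C@H:8]12`. Two bonds have to be made, C7-C8 and O4-C2. No bond has to break outright. C8-C2 drops to a single bond. C7-N3 drops to a double bond. Bromine stays on C7. The furan ring stays on C2. C8 carries one hydrogen, and both alkene carbons belong to the five-membered carbocycle as drawn. N3 and O4 carry the formal charges on the left, and the product is drawn with none. C2 ends up bonded to O4, C8, the furan ring and a ring methylene. As drawn, from left to right, this step is a 1,3-dipolar cycloaddition of a nitrile oxide to an alkene. At the saddle point the reacting atoms form a ring of five atoms: C7, N3, O4, C2 and C8.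

Now I need the energies. The saddle point and the minima on both sides were optimised at B3LYP-D3(BJ)/def2-SVP in gas phase. Every other level here is a single point on those geometries. My questions are plain. How high is the barrier? How much energy separates the two sides? How far does each number differ from one level to the next? Unless the sentence names something else, read every energy as electronic energy at B3LYP-D3(BJ)/def2-SVP in the gas phase and every barrier as measured from the separated molecules.

I start at the geometry's own level. The calculation gives a barrier of 3.0 kcal/mol at B3LYP-D3(BJ)/def2-SVP in the gas phase, in electronic energy, above the separated molecules. For the whole step it has a reaction energy of -51.6 kcal/mol at B3LYP-D3(BJ)/def2-SVP in the gas phase, in electronic energy, between the separate, relaxed molecules of the two sides.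

Now I stay with the same basis set and take the next level, B3LYP/def2-SVP. This single point yields a barrier of 11.7 kcal/mol at B3LYP/def2-SVP//B3LYP-D3(BJ)/def2-SVP in the gas phase, in electronic energy, above the separated molecules. For the two sides it yields a reaction energy of -43.0 kcal/mol at B3LYP/def2-SVP//B3LYP-D3(BJ)/def2-SVP in the gas phase, in electronic energy, between the separate, relaxed molecules of the two sides. I note the shift: with B3LYP-D3(BJ)/def2-SVP as the reference, B3LYP/def2-SVP//B3LYP-D3(BJ)/def2-SVP gives a barrier, counted from the separated molecules, that is 8.7 kcal/mol higher, in electronic energy in the gas phase.

Then I change the basis set as well, to B3LYP/6-31G(d). This single point carries a barrier of 9.5 kcal/mol at B3LYP/6-31G(d)//B3LYP-D3(BJ)/def2-SVP in the gas phase, in electronic energy, above the separated molecules. Between the two sides it has a reaction energy of -48.5 kcal/mol at B3LYP/6-31G(d)//B3LYP-D3(BJ)/def2-SVP in the gas phase, in electronic energy, between the separate, relaxed molecules of the two sides. One shift remains: with B3LYP-D3(BJ)/def2-SVP as the reference, B3LYP/6-31G(d)//B3LYP-D3(BJ)/def2-SVP gives a barrier, counted from the separated molecules, that is 6.5 kcal/mol higher, in electronic energy in the gas phase. Outside that comparison, ωB97M-V/def2-TZVP, which benchmarks usually find more accurate, gives this step a reaction energy of -60.1 kcal/mol on the same geometries. ωB97M-V/def2-TZVP also gives this step a barrier of 8.8 kcal/mol, though it may overshoot there.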